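`C=CC[N+:4](=[CH2:5])[O-:9].C1C[CH:8]=[CH:6]1`

At the transition state of this step the reacting atoms form a ring of five atoms: N4, C5, C6, C8 and O9. The reaction as drawn is `C=CC[N+:4](=[CH2:5])[O-:9].C1C[CH:8]=[CH:6]1>>C=CC[N:4]1[CH2:5][C@@H:6]2CC[C@@H:8]2[O:9]1`. As drawn, from left to right, this step is a 1,3-dipolar cycloaddition of a nitrone to an alkene.

One reactant, `C=CC[N+:4](=[CH2:5])[O-:9]`, brings three of the five atoms in a row: C5, N4 and O9. C5 is a methylene end, double-bonded to N4. N4 carries the formal positive charge and O9 the formal negative charge. N4 also bears a chain of three carbons that ends in a terminal alkene, and that alkene stays as drawn through the step. The other reactant, `[CH:8]1=[CH:6]CC1`, is a four-membered ring with one double bond. That double bond joins C6 and C8, the two atoms this reactant brings to the reaction. The product, `C=CC[N:4]1[CH2:5][C@@H:6]2CC[C@@H:8]2[O:9]1`, has a five-membered ring fused to the four-membered ring. Reading the two sides against each other, two bonds form: C5-C6 and O9-C8. C5-N4 drops to a single bond. C6-C8 drops to a single bond. The formal charges on N4 and O9 are gone in the drawn product. The transition state is exo: the rest of the alkene's ring, the ring that holds C6 and C8, points away from N4, the dipole's middle atom.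

The path can now be followed from the reactant end. Energies are given in electronic energy at B3LYP-D3(BJ)/def2-SVP in the gas phase and a barrier is counted from the complex of the two partners, unless something else is named. The bond orders are of Wiberg's kind, in the IAO basis. Along the path the bonds change in one stage.

Where does the transition state lie? The transition state comes at 46% of the stretch of the path in which the bonds change. Look at the pairs C5 with C6 and O9 with C8: at 46% of the stretch of the path in which the bonds change, the electronic energy at B3LYP-D3(BJ)/def2-SVP in the gas phase is 11.1 kcal/mol above the complex of the two partners, with C5-C6 at 2.20 Å (bond order 0.37), O9-C8 at 2.18 Å (0.30).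

How high is the climb to it? The calculation finds a barrier that comes to 11.1 kcal/mol in electronic energy above the complex of the two partners at B3LYP-D3(BJ)/def2-SVP in the gas phase. Alongside it stands a barrier that comes to 14.1 kcal/mol in electronic energy above the complex of the two partners at ωB97M-V/def2-TZVP//B3LYP-D3(BJ)/def2-SVP in the gas phase.

How far have the two forming bonds come at the transition state? The two forming bonds have made 35% of their change in bond order at the transition state, on average: by that measure (under 40% early, over 60% late) it is early; where it lies on the way, in per cent of the stretch, is another measure.

Then C5-C6 and O9-C8 are the bonds to read again: at 99% of the stretch of the path in which the bonds change, the electronic energy at B3LYP-D3(BJ)/def2-SVP in the gas phase is 26.2 kcal/mol below the complex of the two partners, with C5-C6 at 1.58 Å (bond order 0.95), O9-C8 at 1.58 Å (0.87).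

The path goes on beyond the point at 99% of that stretch: the energy there is still 6.3 kcal/mol above the minimum at the product end of the path. The whole step has a reaction energy that comes to -32.5 kcal/mol in electronic energy between the minima at the two ends of the path at B3LYP-D3(BJ)/def2-SVP in the gas phase.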